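In the reaction `C=C/[CH:2]=[CH:6]\[CH:7]=[C:9](\F)[CH2:1]c1ccccc1>>C=C[CH2:2]/[CH:6]=[CH:7]\[C:9](F)=[CH:1]\c1ccccc1`, a phenyl group sits on C1 and a fluorine atom on the neighbouring C9, while a vinyl group sits on C2 at the far end of the reacting chain. As drawn, from left to right, this step is a [1,5]-sigmatropic hydrogen shift.

The reactant is an open-chain triene. Its backbone of six carbons begins with the vinyl group and continues through the double bonds C6-C2 and C9-C7, ending at C9. That carbon carries the fluorine atom and a benzyl group, whose methylene carbon is C1. C1 thus stands between C9 and the phenyl ring and bears two hydrogens, one of which is H1. C2, C6 and C7 each bear one hydrogen. The five reacting carbons C1, C9, C7, C6 and C2 form an unbranched chain. As drawn, the vinyl group and C7 stand cis across C6-C2, and C6 and C1 stand cis across C9-C7.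

H1 passes from one end of this chain to the other: H1-C1 breaks and the new bond H1-C2 forms. Along the chain, C1-C9 rises to a double bond, C9-C7 drops to a single bond, C7-C6 rises to a double bond and C6-C2 drops to a single bond. The double bond of the vinyl group stays as drawn. In the product `C=C[CH2:2]/[CH:6]=[CH:7]\[C:9](F)=[CH:1]\c1ccccc1`, C2 is a methylene carbon bearing the former H1, and C1 is an alkene carbon bearing the phenyl group and one hydrogen.

Both barriers are electronic energies in the gas phase, counted from the reactant at its lowest located minimum, on geometries from B3LYP-D3(BJ)/def2-SVP. This step's barrier reads 38.7 kcal/mol at B3LYP-D3(BJ)/def2-SVP and 42.1 kcal/mol at ωB97M-V/def2-TZVP, a move by +3.4 kcal/mol. Of its class 502 steps are computed alike: for them that move has a median of +3.3 kcal/mol, and eight of ten lie between +0.8 kcal/mol and +4.5 kcal/mol: this step lies inside that span. For a next step of this class computed alike: add the class's median to the barrier at B3LYP-D3(BJ)/def2-SVP and allow for 2.5 kcal/mol: so near the sum came to the barrier at ωB97M-V/def2-TZVP in eight of ten or more of these steps. This step's own sum, 42.0 kcal/mol, misses its barrier at ωB97M-V/def2-TZVP by 0.1 kcal/mol: within the allowance.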